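The forecaster thought of a diene meeting a terminal alkene on seeing this step: `FC(F)/[C:4](=[CH:1]\CCCC[CH:5]=[CH2:6])[CH:3]=[CH2:7]>>FC(F)[C:4]1=[CH:3][CH2:7][CH2:6][C@H:5]2CCCC[C@@H:1]21`. As drawn, from left to right, this step is an intramolecular Diels-Alder reaction.

Read the drawing with me, as you would at the board. A conjugated unit runs from C7 through C3 and C4 to C1, and the difluoromethyl group stands on C4. A tether of four carbons joins C1 to C5, and C5 is double-bonded to the terminal carbon C6. What has to change? Two bonds form, C1-C5 and C7-C6. C1-C5 closes a six-membered ring with the tether, and C7-C6 closes another six-membered ring that holds C1, C4, C3, C7, C6 and C5. C4-C3 rises to a double bond, while C1-C4, C3-C7 and C5-C6 each drop to a single bond.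

How high should the climb be? The forecaster reasoned that the alkene was unactivated. It reasoned that the difluoromethyl group would withdraw only inductively, and that no strong polarization would arise. It expected an ordinary thermal barrier, lowered somewhat by the tether and by dispersion between the folded chains.

What about the forming bonds? The forecaster reasoned that the tether would hold C1 and C5 together. It reasoned that C5 bore the alkyl substituent. It expected C1-C5 to be the shorter forming bond and C7-C6 the longer. How far along should the saddle point stand? The forecaster pictured a geometry roughly midway between the open chain and the fused product, a central transition state.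

Now to the calculation, and to one convention for all that comes: unless the sentence names something else, read every energy as electronic energy at PBE0-D3(BJ)/def2-SVP on geometries from B3LYP-D3(BJ)/def2-SVP in the gas phase and every barrier as measured from the reactant at its lowest located minimum. How high is the climb? In the calculation, on the geometries optimised at B3LYP-D3(BJ)/def2-SVP, the saddle point's and those of the minima on both sides, the barrier in electronic energy above the reactant at its lowest located minimum in the gas phase comes to 16.7 kcal/mol at B3LYP-D3(BJ)/def2-SVP, 20.9 kcal/mol at M06-2X/6-311+G(d,p), 17.5 kcal/mol at PBE0-D3(BJ)/def2-TZVP, 23.8 kcal/mol at ωB97X-D/def2-TZVP and 15.1 kcal/mol at PBE0-D3(BJ)/def2-SVP. The blind forecast of 23.0 kcal/mol for the barrier in electronic energy above the reactant at its lowest located minimum at PBE0-D3(BJ)/def2-SVP//B3LYP-D3(BJ)/def2-SVP in the gas phase came out 7.9 kcal/mol too high. The product side of the step comes with a reaction energy that comes to -56.3 kcal/mol between the reactant and the product, each at its lowest located minimum, in electronic energy at PBE0-D3(BJ)/def2-SVP//B3LYP-D3(BJ)/def2-SVP in the gas phase.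

Turn now to the two forming bonds. The ring fusion at this saddle point is trans. The optimised structures have a C1-C5 distance of 1.55 Å at the product end of the path and a C1-C5 distance of 2.30 Å at the transition state. The forecast of 2.20 Å for C1-C5 came out 0.10 Å too short, which counts as a hit. For the partner bond, you find a C7-C6 distance of 1.54 Å at the product end of the path and a C7-C6 distance of 2.28 Å at the transition state. The forecast of 2.32 Å for C7-C6 came out 0.04 Å too long, which counts as a hit.

How far have the bonds come? To count that, keep in mind that bond orders are Wiberg bond orders in the IAO basis and charges are IAO charges, at B3LYP-D3(BJ)/def2-SVP. The forming bonds stand at a C1-C5 bond order of 0.31 at the transition state and a C7-C6 bond order of 0.34. Along the old double bonds, the saddle point has a C1-C4 bond order of 1.47, a C3-C7 bond order of 1.55 and a C5-C6 bond order of 1.56. Next to them stands a C4-C3 bond order of 1.32. C1-C5 has made 32% of its change in bond order, and C7-C6 has made 34% of its change in bond order. At the transition state, C7-C6 and C1-C5 are about equally far along. The path has a single stage. The two forming bonds have made 33% of their change in bond order on average at the transition state. As for the look of the saddle point, the blind forecast that the transition state would be central does not hold: the saddle point is early. On the same geometries the more reliable ωB97M-V/def2-TZVP gives this step a barrier of 22.7 kcal/mol and a reaction energy of -47.6 kcal/mol.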